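`CC(C)(C)[C@H:2]1[CH:8]=[CH:5][CH2:3][C:1](=O)[O:7]1>>CC(C)(C)/[CH:2]=[CH:8]/[CH:5]=[CH2:3].O=[C:1]=[O:7]`

`N#Cc1ccc([C@@H:2]2[CH:8]=[CH:5][CH2:3][C:1](=O)[O:7]2)cc1>>N#Cc1ccc(/[CH:2]=[CH:8]/[CH:5]=[CH2:3])cc1.O=[C:1]=[O:7]`

Taken from left to right as drawn, the one reaction is a retro-hetero-Diels-Alder loss of carbon dioxide from a 3,6-dihydro-2-pyranone to a diene and so is the other.

Both members share the six-membered ring on the left-hand side, a ring with one carbon-carbon double bond and one ester group in it, and both have two molecules on the right-hand side, a diene and carbon dioxide. Around the ring, C1 carries the carbonyl oxygen and is bonded to O7 and C3, C3 is a methylene carbon bonded to C5, C5-C8 is the double bond, and C2 is bonded to C8 and O7. On the right-hand side, C2, C8, C5 and C3 form an open chain with C3 as its methylene end, and C1 and O7 belong to carbon dioxide. The changes are alike in the two members. C3-C1 breaks and C2-O7 breaks. C3-C5 rises to a double bond, C8-C2 rises to a double bond, O7-C1 rises to a double bond, and C5-C8 drops to a single bond.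

The changed group stands on C2, an atom whose bonds change, on both sides of each reaction. In the tert-butyl member, C2 carries a quaternary carbon with three methyl groups. In the 4-cyanophenyl member, C2 carries a benzene ring, and the cyano group stands further off, on the ring carbon opposite that attachment. On the right-hand side, the group sits at the end of the diene chain opposite C3.

Right-hand side less left-hand side, taken between the separate, relaxed molecules of the two sides: that is either member's reaction energy; the four reaction energies are electronic energies, computed for the gas phase; lower means further towards the negative; at 1.0 kcal/mol or less apart, two reaction energies are too close to call; the four numbers rest on the structures optimised at B3LYP-D3(BJ)/def2-SVP.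

For the reaction energy at M06-2X/def2-TZVP the calculation returns 3.4 kcal/mol for the tert-butyl member and -3.6 kcal/mol for the 4-cyanophenyl member, so that the 4-cyanophenyl member lies 7.0 kcal/mol lower.

At ωB97M-V/def2-TZVP the tert-butyl member shows a reaction energy of 3.8 kcal/mol, the 4-cyanophenyl member one of -2.3 kcal/mol: the 4-cyanophenyl member is lower in reaction energy by 6.1 kcal/mol.

The 4-cyanophenyl member's reaction energy less the tert-butyl member's equals the energy of an exchange on paper, in which the 4-cyanophenyl member's reaction runs forwards and the tert-butyl member's backwards.

As the level changes, the tert-butyl member's reaction energy shifts by +0.4 kcal/mol, the 4-cyanophenyl member's by +1.3 kcal/mol; that takes the difference from -7.0 kcal/mol to -6.1 kcal/mol: a change of 0.9 kcal/mol.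

For 387 pairs from 306 reactions of the class, the median shift of a reaction energy is 0.3 kcal/mol in size, the median change of a difference 0.3 kcal/mol; eight in ten differences change by 0.6 kcal/mol or less; a lower member can be named at M06-2X/def2-TZVP in 272 pairs: at ωB97M-V/def2-TZVP the same member is lower in 255, the other in none, and the call is too close in 17; this pair is part of that count.

On a further pair from this class, the difference at M06-2X/def2-TZVP serves as the estimate at ωB97M-V/def2-TZVP, to within 0.6 kcal/mol eight times out of ten; the ranking is kept in 255 of 272 ranked pairs; single reaction energies are shifted no more than differences in this class: 0.3 kcal/mol against 0.3 kcal/mol in the median; the accuracy of either level is not what these counts test.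

This pair: a change of 0.9 kcal/mol in the difference, outside the 0.6 kcal/mol that covers eight pairs in ten; the ranking is the same both times: the 4-cyanophenyl member lies lower at M06-2X/def2-TZVP and at ωB97M-V/def2-TZVP.

How often such an estimate holds was counted on some computed cases of the class; for further cases it may hold less often.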